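Which bonds have to be made and broken in `COC(=O)[C:6]1=[C:8]([N+](=O)[O-])[C@H:7]2O[C@@H:1]1[CH:3]=[CH:4]2>>COC(=O)[C:6]#[C:8][N+](=O)[O-].o1[cH:7][cH:4][cH:3][cH:1]1`?

Take the breaking ones to begin with: C7-C8 and C1-C6 are the two bonds that break, and no new bond joins two atoms that were apart. The step drawn here, read from left to right, is a retro-Diels-Alder loss of an alkyne from a 7-oxanorbornadiene to a furan.

Read the reactant as a six-membered carbon ring, running C1, C3, C4, C7, C8, C6, with one oxygen bridging C1 and C7. The ring holds two carbon-carbon double bonds, C6-C8 and C4-C3. C6 carries a methyl ester group, and C8 carries a nitro group, drawn with a positive nitrogen and a negative oxygen. C1 and C7 are the two bridgehead carbons, each with one hydrogen. Each of the four atoms C1, C6, C7 and C8 loses one single bond to carbon.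

Cutting those two bonds releases the C6-C8 unit from the ring as the alkyne `COC(=O)[C:6]#[C:8][N+](=O)[O-]`, in which C6-C8 is a triple bond. The oxygen, C1, C3, C4 and C7 make up the five-membered ring of the furan `[cH:3]1[cH:4][cH:7]o[cH:1]1`. Drawn with alternating bonds, the furan has C7-C4 risen to a double bond and C3-C1 risen to a double bond, while C4-C3 drops to a single bond.

The geometries, the harmonic frequencies and the energies all come from one level, B3LYP-D3(BJ)/def2-SVP in the gas phase; for both reaction energies the reactant side's energy is taken off the product side's: a difference between the separate, relaxed molecules of the two sides; throughout this class one molecule becomes two; each species counts as an ideal gas at 1 atm, 298.15 K. For this step the calculation gives a reaction energy of 30.5 kcal/mol in electronic energy and of 13.8 kcal/mol in free energy: its correction is -16.7 kcal/mol. The entropy term alone comes to -14.5 kcal/mol: two molecules move and turn freely where one did, and what was vibration is now free motion; the remaining -2.2 kcal/mol of the correction comes from zero-point energy and thermal enthalpy. Over all 8,144 computed steps in which one molecule becomes two, whatever their class, none larger than 24 non-hydrogen atoms, around a median of -15.1 kcal/mol, four in five of the corrections lie from -17.1 kcal/mol to -13.3 kcal/mol; for a step whose class is not counted, that gives: electronic reaction energy less 15.1 kcal/mol, margin 2.0 kcal/mol. The margin is too narrow for some kinds of splitting, though, which take off about 18 kcal/mol. The 242 steps counted for this class have their median correction at -15.6 kcal/mol, and four in five of the corrections lie between -17.3 kcal/mol and -14.8 kcal/mol; this step lies inside that range. To estimate the reaction energy in free energy of a further step of this class, take 15.6 kcal/mol off its electronic reaction energy and allow 1.7 kcal/mol, as far as that range reaches from the median; neither margin says how accurate a reaction energy is at this level: each measures the spread of the correction. Here the rule by the count of molecules yields 15.4 kcal/mol and the calculation 13.8 kcal/mol: a gap of 1.6 kcal/mol, inside that rule's margin of 2.0 kcal/mol. With the class known, 30.5 kcal/mol less 15.6 kcal/mol comes to 14.9 kcal/mol, which leaves 1.1 kcal/mol to the computed 13.8 kcal/mol, inside the class's margin of 1.7 kcal/mol; the nearer estimate is the class's.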